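The bonds that have to be made and broken, named by their atom labels, are read from the reaction as drawn: `COC(=O)C[n:2]1[n:9][c:3](-c2ccccc2)[o:7][c:1]1=O>>COC(=O)C[N-:2][N+:9]#[C:3]c1ccccc1.O=[C:1]=[O:7]`. The step drawn here, read from left to right, is a loss of carbon dioxide from a 1,3,4-oxadiazol-2(3H)-one to a nitrile imine. The reactant holds a five-membered ring of N2, N9, C3, O7 and C1. Going round it, N2 is joined to N9, N9 to C3, C3 to O7, O7 to C1, and C1 back to N2. Outside the ring, N2 bears a methylene group, and that methylene group carries a methyl ester; C3 bears a phenyl group; C1 bears a carbonyl oxygen. N9 bears no substituent, and its two neighbours are the ring atoms N2 and C3. O7 also has two neighbours, C3 and C1. Two ring bonds break, C3-O7 and N2-C1, and the ring atoms part into two fragments: N2, N9 and C3 in one, C1 and O7 in the other. No bond forms between atoms that stand apart in the reactant. C3-N9 rises to a triple bond, and C1-O7 rises to a double bond. No bond of the phenyl group or of the methyl ester changes. The fragment with the phenyl group is an open chain: C3 bears the phenyl group and N9, N9 carries a formal positive charge, and N2 carries a formal negative charge. The other fragment is carbon dioxide, in which C1 bears O7 and the former carbonyl oxygen, each by a double bond. Gas phase, electronic energies, barriers from the reactant at its lowest located minimum; the geometries come from B3LYP-D3(BJ)/def2-SVP. The barrier of this step: 52.8 kcal/mol at B3LYP-D3(BJ)/def2-SVP; 49.4 kcal/mol at B3LYP-D3(BJ)/def2-TZVP; the move, -3.4 kcal/mol. Of its class 54 steps are computed alike: for them that move has a median of -2.6 kcal/mol, and eight of ten lie between -3.3 kcal/mol and -2.5 kcal/mol: this step lies under the lower end of that span. In eight of ten or more of these steps the class's median, added to the barrier at B3LYP-D3(BJ)/def2-SVP, gave the barrier at B3LYP-D3(BJ)/def2-TZVP to within 0.7 kcal/mol: on a next step of the class computed alike allow for that much. This step's own sum, 50.2 kcal/mol, misses its barrier at B3LYP-D3(BJ)/def2-TZVP by 0.8 kcal/mol: more than the allowance; taken as it is, the barrier at B3LYP-D3(BJ)/def2-SVP misses that at B3LYP-D3(BJ)/def2-TZVP by 3.4 kcal/mol; this step is itself among the 54 steps counted. With the geometries unchanged, a better level, ωB97M-V/def2-TZVP, gives this step a barrier of 57.9 kcal/mol.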